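Up on the board go `C[CH:7]=[CH2:10]` and `[CH3:4][CH:3]=[CH2:6]`, the starting structures of the first reaction. Next to them go `N/[N:12]=[CH:2]\N` and `C[C:5](=O)[OH:13]`, the starting structures of the second reaction. To the right of the arrows we write the products: `C[CH:7]([CH3:10])[CH2:6][CH:3]=[CH2:4]` for the first reaction, then `C[C:5](=O)[N:12](N)[CH:2](N)[OH:13]` for the second reaction.

Let us take the first reaction slowly. Its starting structures are hydrocarbons, and each is a three-carbon chain with a carbon-carbon double bond at one end. In the structure labelled C7 and C10, C7 carries a methyl group and a double bond to the methylene end C10. In the structure labelled C3, C4 and C6, C3 stands in the middle of the chain, with a double bond to the methylene end C6 and a single bond to the methyl carbon C4. One hydrogen of that methyl group we call H4, and we keep our eye on it.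

Now we read the changes off the product. H4 is no longer bonded to C4; it is bonded to C10. So C4-H4 breaks and C10-H4 forms. C7-C6 forms as well, and it joins the carbon with the methyl group to a methylene end. Along the chain, C3-C4 rises to a double bond. C6-C3 drops to a single bond. C7-C10 drops to a single bond. The double bond has thus shifted: C4, a methyl carbon at the start, is a methylene end in the product, and C10, a methylene end at the start, is a methyl group. C7 is now a branching point that bears C6, C10 and its original methyl group. If we walk from H4 to C4, C3, C6, C7, C10 and back to H4, we have the reacting atoms, and they form a ring of six atoms at the saddle point.

Now the second reaction. The structure holding C5 is acetic acid: C5 carries a methyl group, a carbonyl oxygen and the hydroxyl oxygen O13. The structure holding N12 and C2 has a double bond between those atoms, an amino group on N12, and on C2 an amino group and a hydrogen. From the product we read that N12-C5 forms and C2-O13 forms. C5-O13 breaks. C2-N12 drops to a single bond. The hydroxyl group has passed from C5 to C2, and its hydrogen stays on O13 on both sides of the arrow. The acetyl group, C5 with its methyl group and carbonyl oxygen, is now bonded to N12. That nitrogen keeps its amino group, and C2 keeps its amino group and its hydrogen. Going round N12, C5, O13, C2 and back to N12, we find that the reacting atoms form a ring of four atoms at the saddle point.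

Now we set the two side by side. In each reaction two bonds form and one breaks, and in each a double bond of the starting structures ends as a single bond. The first reaction changes bonds between carbon atoms and bonds from carbon to a hydrogen. In the second reaction every changing bond has a nitrogen or an oxygen at one end. The first reaction's product has a double bond where the drawing began with a single bond, and the second reaction's product has no new double bond.

Reading across the board, we note that one or more of the bonds that form or break in the first reaction end at a hydrogen atom, in the second reaction none does; both start from two molecules and end as one; the two are paired because their electronic barriers lie within 5.0 kcal/mol, their heavy atoms within three, they share no molecule and are not of one class.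

We go back to the drawings and look at where the hydrogens stand. In the first reaction they all stand on carbon: on the methyl groups, on the methylene ends and on the inner carbons of the double bonds. In the second reaction they stand on the methyl group of the acid, on C2, on the amino groups and on O13.

Each barrier is counted from the separated molecules; all stand at ωB97M-V/def2-TZVP on geometries from B3LYP-D3(BJ)/def2-SVP in the gas phase. Temperature 298.15 K; zero-point and thermal terms from a frequency calculation at B3LYP-D3(BJ)/def2-SVP. The barrier of the first reaction, kind by kind, in kcal/mol: 36.7 (electronic energy), 36.3 (with zero-point energy), 35.1 (enthalpy), 48.5 (free energy, harmonic, 1 atm), 46.7 (free energy, low modes after Grimme, 1 M). The second reaction's barrier in kcal/mol: electronic energy 34.6; with zero-point energy 35.7; enthalpy 34.7; free energy (harmonic, 1 atm) 49.1; free energy (low modes after Grimme, 1 M) 47.1. Moving the standard state from 1 atm to 1 M lowers both free-energy barriers by 1.9 kcal/mol at 298.15 K (RT ln 24.46): in each reaction two molecules become one saddle point. The low modes' treatment after Grimme moves the first reaction's barrier by +0.1 and the second's by -0.1 kcal/mol in the last step, apart from the standard state.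

In electronic energy the first reaction's barrier is the higher by 2.1 kcal/mol; in free energy (low modes after Grimme, 1 M) the two lie within 1.0 kcal/mol of each other: the gap has closed to within that mark. Zero-point energy changes the first reaction's barrier less the second's by -1.5, the step to enthalpy by -0.2, the step to free energy by -1.0 and the last step by +0.2 kcal/mol: -2.5 kcal/mol in all, from +2.1 kcal/mol in electronic energy to -0.4 kcal/mol in free energy (low modes after Grimme, 1 M); a plus raises the first reaction's barrier against the second's. The largest of the four parts is that of zero-point energy; that step leads in 57 of every 100 pairs of this kind (a hydrogen at the changing bonds in one reaction alone; both from two molecules to one) chosen as this one is, computed alike, in which one step leads at all. Adding zero-point energy moves the first reaction's barrier by -0.4 and the second reaction's by +1.1 kcal/mol: the first reaction's step is the lower.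

Back on the board, C4-H4 breaks at the methyl group on C3, the carbon that carries the double bond to C6 in the starting structure. Counted off the drawings, the first reaction has twelve bonds to hydrogen at its start and the second nine. Above 2,500 cm-1 the first reaction has twelve modes in the two separate molecules and eleven at the saddle point, the second nine and nine; in both the first count equals the number of bonds to hydrogen atoms; the first reaction has one such mode fewer at its saddle point and one bond to hydrogen that breaks, C4-H4; the second reaction has none fewer and none that breaks. The first reaction's zero-point step has -4.2 from the modes above 2,500 cm-1 and +3.8 kcal/mol from all other modes together, the second's 0.0 and +1.1 kcal/mol: the part of the modes above 2,500 cm-1 is the lower in the first reaction. In the first reaction all other modes together give back about what the modes above 2,500 cm-1 take. The zero-point step is the lower where a hydrogen is among the atoms whose bonds form or break, as in 67 of 100 pairs of this kind; here every pair of the kind is counted, whichever step leads, and only the two zero-point steps are compared.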